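Start with what you can read off the drawing. You have ethanol, `CCO`, and two ketones: `CC(=O)OC[C:9](=[O:6])C(F)F`, the acetoxymethyl member, and `[O:6]=[C:9](c1ccccc1Cl)C(F)F`, the 2-chlorophenyl member. Both ketones carry a difluoromethyl group on the carbonyl carbon C9. The one change is the other group on C9. In one ketone that group is an acetoxymethyl group, joined through its methylene, with the ester oxygen on that methylene. In the other it is a 2-chlorophenyl group, joined through a ring carbon, with the chlorine on the neighbouring ring carbon. So the change sits directly on a reacting atom.

Which bonds must change? The reaction as drawn for the acetoxymethyl member is `C[CH2:8][OH:5].CC(=O)OC[C:9](C(F)F)=[O:6]>>C[CH:8]=[O:5].CC(=O)OC[C@@H:9](C(F)F)[OH:6]`. H8-C9 and H5-O6 form, while H8-C8 and O5-H5 break. C8-O5 rises to a double bond, and C9-O6 drops to a single bond.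

What would you expect from the structures alone? The forecaster reasoned that an aryl ring on C9 would lose its conjugation on the way to the transition state. The acetoxymethyl group would have no conjugation to lose, and its ester oxygen should pull electron density away from C9. The ortho chlorine should get in the way of the approaching ethanol. The forecaster judged that the twist of the ring and the pull of the chlorine would give a share back to the aryl case. It concluded that the acetoxymethyl member would have the lower barrier. It also guessed a size for the gap between the two.

The setting, unless another is named: electronic energy, ωB97M-V/def2-TZVP//B3LYP-D3(BJ)/def2-SVP, the gas phase, with a barrier measured from the separated molecules. On the order of the two barriers, the blind forecast that the acetoxymethyl member would have the lower barrier does not hold: the barrier in electronic energy above the separated molecules at ωB97M-V/def2-TZVP//B3LYP-D3(BJ)/def2-SVP in the gas phase for the acetoxymethyl member, 25.3 kcal/mol, is higher than that for the 2-chlorophenyl member, 23.5 kcal/mol. The size of the gap comes next: the blind forecast of 2.5 kcal/mol for the gap by which the acetoxymethyl member would lie below the other, both barriers taken in electronic energy above the separated molecules at ωB97M-V/def2-TZVP//B3LYP-D3(BJ)/def2-SVP in the gas phase, came out 4.3 kcal/mol too large.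

What does the change do to the barrier? The barrier in electronic energy above the separated molecules at ωB97M-V/def2-TZVP//B3LYP-D3(BJ)/def2-SVP in the gas phase of the acetoxymethyl member lies 1.8 kcal/mol above that of the 2-chlorophenyl member.

Now look at each transition state. Bond orders are Wiberg bond orders in the IAO basis and charges are IAO charges, at B3LYP-D3(BJ)/def2-SVP. Ask about H8-C9 and H8-C8, the two bonds that carry H8. How far has each come? At the transition state of the acetoxymethyl member, H8-C8 and H8-C9 are about equally far along, and H8-C8 and H8-C9 are about equally far along at the transition state of the 2-chlorophenyl member. Then take O5-H5 and H5-O6, the two bonds that carry H5. At the transition state of the acetoxymethyl member, H5-O6 and O5-H5 are about equally far along, and at the transition state of the 2-chlorophenyl member, H5-O6 and O5-H5 are about equally far along.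

And where on the path does the saddle point stand? The transition state is central in both members. What about the shares of bond change and the charges, set member against member? The two members are about the same in the share of its change in bond order that H8-C9 has made, the share of its change in bond order that H5-O6 has made, the share of its change in bond order that H8-C8 has made, the share of its change in bond order that O5-H5 has made, the charge on H8, the charge on C8, the charge on O5, the charge on H5, the charge on C9 and the charge on O6, all at the transition state.

Where does the step end? The reaction energy in electronic energy between the separate, relaxed molecules of the two sides at ωB97M-V/def2-TZVP//B3LYP-D3(BJ)/def2-SVP in the gas phase for the 2-chlorophenyl member, -7.3 kcal/mol, and that for the acetoxymethyl member, -7.3 kcal/mol, are about the same.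

And the barriers at the level used for the geometries? The barrier in electronic energy above the separated molecules at B3LYP-D3(BJ)/def2-SVP in the gas phase for the 2-chlorophenyl member, 14.0 kcal/mol, and that for the acetoxymethyl member, 14.6 kcal/mol, are about the same.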